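`CC[C@@:7]1(c2cc(F)cc(F)c2)[CH2:5][C:4](=O)[O:1]1>>CC[C:7](c1cc(F)cc(F)c1)=[O:1].O=[C:4]=[CH2:5]`

`CC[C@@:7]1(c2ncco2)[CH2:5][C:4](=O)[O:1]1>>CC[C:7](c1ncco1)=[O:1].O=[C:4]=[CH2:5]`

As drawn, from left to right, either reaction is a [2+2] cycloreversion of a beta-lactone to a ketene and a carbonyl compound.

The single change between the two structures is the ring group on C7: a 3,5-difluorophenyl group in the 3,5-difluorophenyl member and an oxazol-2-yl group in the oxazol-2-yl member. The 3,5-difluorophenyl group is a benzene ring with a fluorine atom at each of the two meta positions. The oxazol-2-yl group is a five-membered ring, bound through the carbon that stands between its ring oxygen and its ring nitrogen. Each reactant is a four-membered lactone ring of three carbon atoms and one oxygen atom. Around this ring, O1 is bound to C4 and to C7, C4 is bound to C5 and carries the exocyclic carbonyl oxygen, and the methylene carbon C5 is bound to C7. C7 is a stereocentre that bears O1, C5, an ethyl group and the ring group. In both reactions C5-C7 and O1-C4 break, and no bond forms between atoms that were apart in the reactant. C5-C4 rises to a double bond, and C7-O1 rises to a double bond. The changed group sits directly on C7, at one end of the breaking C5-C7 bond, and it stays bound to C7 in the product. The products of each reaction are ketene, made up of C4, C5 and the former exocyclic oxygen, and a ketone whose carbonyl carbon C7 bears the ethyl group and the ring group.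

The kind of energy and the medium stay the same throughout: electronic energy, in the gas phase; the geometries come from B3LYP-D3(BJ)/def2-SVP for both levels; a barrier means, for both members, the height above the reactant at its lowest located minimum; no lower barrier is named where the two lie within 1.0 kcal/mol. At M06-2X/def2-TZVP, the 3,5-difluorophenyl member has a barrier of 54.5 kcal/mol and the oxazol-2-yl member one of 56.2 kcal/mol: the two lie 1.7 kcal/mol apart, and the 3,5-difluorophenyl member has the lower barrier. The barriers at ωB97M-V/def2-TZVP are 55.7 kcal/mol for the 3,5-difluorophenyl member and 57.6 kcal/mol for the oxazol-2-yl member: the 3,5-difluorophenyl member has the lower one, by 1.9 kcal/mol. Set against M06-2X/def2-TZVP, ωB97M-V/def2-TZVP moves the 3,5-difluorophenyl member's barrier by +1.2 kcal/mol and the oxazol-2-yl member's by +1.4 kcal/mol; the oxazol-2-yl member's barrier less the 3,5-difluorophenyl member's makes a gap of +1.7 kcal/mol before the change and of +1.9 kcal/mol after, a move of 0.2 kcal/mol. Among 170 counted pairs that 138 reactions of the class form, a gap moves by 0.5 kcal/mol in the median where a barrier moves by 0.6 kcal/mol (sizes alone), and by 0.9 kcal/mol or less in eight pairs of ten; of the 134 pairs whose gap is called at M06-2X/def2-TZVP, the order is kept at ωB97M-V/def2-TZVP by 115, turned round by none and too close to call for 19; the count holds this pair too. Turning to a further pair of the class, the gap at M06-2X/def2-TZVP stands for the gap at ωB97M-V/def2-TZVP, give or take 0.9 kcal/mol in eight cases of ten; a barrier by itself moves by 0.6 kcal/mol in the median, more than a gap (0.5 kcal/mol) but less than twice as far; none of these numbers says how accurate either level is. Worked on this pair: a move of 0.2 kcal/mol, within the 0.9 kcal/mol that eight of ten keep; the pair's order holds: the 3,5-difluorophenyl member has the lower barrier at M06-2X/def2-TZVP and at ωB97M-V/def2-TZVP.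

How often such an estimate holds was counted on some computed cases of the class; for further cases it may hold less often.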